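In `C[C:8]1(O)[NH:4][C:1](=O)[CH2:9]1>>[H]/[N:4]=[C:8](/C)O.O=[C:1]=[CH2:9]`, how high is the barrier, which way is it corrected, and what margin do I keep for a further step of its class?

Start with the groups on the four reacting atoms, which the drawing shows. What changes in this step is this: a carbon-carbon bond breaks, a carbon-nitrogen bond breaks, a carbon-carbon single bond becomes a double bond and a carbon-nitrogen single bond becomes a double bond; the class of this step holds steps that start from one molecule, taken from two public data sets and computed anew, that share one pattern of such changes with it. For the class it counts which bonds change and which of them share an atom, nothing else in the molecule; no member has more than 9 non-hydrogen atoms.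

The reactant, `C[C:8]1(O)[CH2:9][C:1](=O)[NH:4]1`, is a lactam with a four-membered ring, running from C8 to N4, on to C1, on to C9 and back to C8. C8 bears a methyl group and a hydroxyl group. N4 is the amide nitrogen and bears one hydrogen. C1 is the carbonyl carbon of that amide, with its doubly bonded oxygen. C9 is a methylene group, standing between C8 and C1. All four atoms of the ring react, and all four of its bonds change.

C8-C9 breaks and N4-C1 breaks; these two bonds share no atom. C9-C1 rises to a double bond and C8-N4 rises to a double bond. At the saddle point the reacting atoms form a ring of four atoms.

Two molecules leave the step. One, `[H]/[N:4]=[C:8](/C)O`, is an imine whose new double bond is C8-N4, with methyl and hydroxyl on C8 and one hydrogen on N4. The other, `[CH2:9]=[C:1]=O`, is ketene, whose new double bond is C9-C1, with C9 a methylene end.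

Both barriers count from the minimum at the reactant end of the path, at B3LYP-D3(BJ)/def2-SVP, with geometries and harmonic frequencies of that level, as an ideal gas at 298.15 K and 1 atm; in this class one molecule passes through the saddle point. The Gibbs free energy of activation is the electronic barrier plus the changes in zero-point energy and thermal enthalpy, plus the entropy term, which is minus the temperature times the change in entropy. This step's barrier is 43.3 kcal/mol in electronic energy and 41.5 kcal/mol in free energy: a correction of -1.8 kcal/mol. Taken alone the entropy term amounts to -0.1 kcal/mol; with one molecule, translation is kept and rotation nearly so, and what changes is vibration. 77 steps of the class are counted: their median correction is -3.5 kcal/mol, and four of five run from -4.7 kcal/mol to -2.2 kcal/mol; this step's correction lies over that range. With only the electronic barrier of a further step in hand: take off 3.5 kcal/mol, keep 1.3 kcal/mol as margin; at least four of five counted steps lay inside. The rule's answer for this step is 39.8 kcal/mol, the calculated barrier 41.5 kcal/mol; they part by 1.7 kcal/mol: outside the margin.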